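How far have the bonds of this reaction changed by the time the two molecules reach the transition state: `CC[C:9]#[N+:3][S-:1].C[N:5]=[CH2:7]>>CC[C:9]1=[N:3][S:1][N:5](C)[CH2:7]1`? The step drawn here, read from left to right, is a 1,3-dipolar cycloaddition of a nitrile sulfide to an imine. This way round is one of two ways in which these two partners could add; calculation alone does not settle which way such partners take in an experiment. Partner A is `CC[C:9]#[N+:3][S-:1]`, which bears S1, N3 and C9, and partner B is `[CH2:7]=[N:5]C`, which bears N5 and C7.

The drawing names the two bonds that form, C9-C7 and S1-N5, and they close a five-membered ring of C9, N3, S1, N5 and C7. S1 and C9 are the two ends of partner A, N5 and C7 the two ends of partner B, so the ring pairs S1 with N5 and C9 with C7. The C7-N5 double bond drops to a single bond, and the C9-N3 triple bond drawn in partner A stands as a double bond in the ring. Partner A carries a formal positive charge on N3 and a formal negative charge on S1, whereas the product carries no formal charges. An ethyl group sits on C9 and a methyl group on N5, and C7 is a methylene end. How long are the two new contacts at the saddle point, how much bond order has each gained, and which partner gives electrons to the other?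

The optimised saddle point has 2.08 Å for C9-C7 and 2.64 Å for S1-N5 at the transition state. The ring at the other end of the path has a C9-C7 distance of 1.53 Å at the product end of the path and an S1-N5 distance of 1.76 Å. Bond orders are Wiberg bond orders in the IAO basis and charges are IAO charges, at B3LYP-D3(BJ)/def2-SVP. The forming bonds show a C9-C7 bond order of 0.37 at the transition state and an S1-N5 bond order of 0.28. C9-C7 has covered 39% of the way to its product bond order, and S1-N5 has covered 29% of the way to its product bond order. Of the two multiple bonds of the partners, the same structure has a C9-N3 bond order of 2.10 and a C7-N5 bond order of 1.62. Where between the two ends does this point lie? The transition state is early, and the path has a single stage.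

Which way does charge flow? Of the two frontier pairings, the gap from the HOMO of partner A to the LUMO of partner B at B3LYP-D3(BJ)/def2-SVP, 5.4 eV, is smaller than the gap from the HOMO of partner B to the LUMO of partner A at B3LYP-D3(BJ)/def2-SVP, 6.6 eV. In the calculation, partner A has given up 0.09 e of charge at the transition state, and partner B has taken up 0.09 e of charge at the transition state. The sulfur end of partner A appears as S1 with a charge of -0.16 e at the reactant end of the path and as S1 with a charge of 0.09 e at the transition state.

How high is the climb, and where does the step end? What follows is electronic energy at ωB97M-V/def2-TZVP on geometries from B3LYP-D3(BJ)/def2-SVP in the gas phase, with each barrier counted from the complex of the two partners, wherever nothing else is named. The calculation gives a 22.9 kcal/mol barrier in electronic energy above the complex of the two partners at ωB97M-V/def2-TZVP//B3LYP-D3(BJ)/def2-SVP in the gas phase. For the end of the step it finds a -32.0 kcal/mol reaction energy in electronic energy between the minima at the two ends of the path at ωB97M-V/def2-TZVP//B3LYP-D3(BJ)/def2-SVP in the gas phase.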